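Groups around the reacting atoms, straight from the drawing: `CC(C)[N:5]=[N+:2]=[N-:8].C[C:1](C)=[CH2:3]>>CC(C)[N:5]1[N:2]=[N:8][CH2:3][C:1]1(C)C`. The azide `CC(C)[N:5]=[N+:2]=[N-:8]` carries an isopropyl group on N5, attached through that group's central carbon. N2 is the middle nitrogen, with the formal positive charge, and N8 is the bare terminal nitrogen, with the formal negative charge. The alkene `[CH2:3]=[C:1](C)C` has two methyl groups on C1 and no hydrogen there, while C3 is a plain methylene end. So each molecule brings one substituted end and one bare end.

Now the connectivity. In the product as drawn, `CC(C)[N:5]1[N:2]=[N:8][CH2:3][C:1]1(C)C`, N5 is bonded to C1 and N8 is bonded to C3. Keep that pairing straight when redrawing this: the nitrogen with the isopropyl group goes onto the carbon with the two methyl groups, and the bare nitrogen goes onto the methylene end. Walking round the drawn product gives N5, N2, N8, C3, C1 and back to N5, a five-membered ring with three nitrogens in a row and two neighbouring carbons. C1 now has four carbon or nitrogen neighbours: N5, C3 and the two methyl carbons. N5 has three: N2, C1 and the isopropyl carbon. No atom in the product drawing carries a formal charge.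

So two new bonds have to appear, and both belong to this one step. At the saddle point the reacting atoms form a ring of five atoms: N5, N2, N8, C3 and C1.

No structure was relaxed in a solvent: each number there rests on single points at the gas-phase geometries and is set against the gas phase; energies are electronic, at B3LYP-D3(BJ)/def2-SVP, the barrier counted from the complex of the two partners; 0.5 kcal/mol or less counts as about the same. The calculation gives this step a barrier of 19.9 kcal/mol in the gas phase. In acetonitrile the conductor-like model raises the barrier by 0.2 kcal/mol and SMD lowers it by 0.1 kcal/mol: both count as about the same as in the gas phase. In toluene the conductor-like model raises the barrier by 0.2 kcal/mol and SMD lowers it by 0.3 kcal/mol: both count as about the same as in the gas phase. Between the two solvents in the conductor-like model the barrier differs by 0.0 kcal/mol, which counts as about the same. The isopropyl group on N5 and the two methyl groups on C1 stay attached through the whole step. The charges are IAO charges. The labelled atoms are the three azide nitrogens N5, N2 and N8 and the two alkene carbons C1 and C3: N5-C1 forms, N8-C3 forms, N5-N2 drops to a single bond, C1-C3 drops to a single bond, and N2-N8 is drawn double on both sides. The labelled atoms bear 0.25 e less charge, whatever its sign, at the transition state than at the reactant end of the path. Of every 100 steps computed alike whose labelled atoms bear over 0.10 e less charge, signs aside, at the transition state, acetonitrile in the conductor-like model lowers the barrier in 31, leaves it about the same in 35 and raises it in 34: this step is one of the 35 with about the same barrier; in SMD acetonitrile leaves this step's barrier about the same.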